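How high is the barrier of this step, and how much does that number differ from one level of theory to another?

Let us begin with the drawing, `O=C[c:6]1[cH:1][cH:5]o[cH:2]1.FC(F)C[CH:3]=[O:4]>>O=C[C:6]1=[CH:1][C@H:5]2O[C@@H:2]1[C@H:3](CC(F)F)[O:4]2`, and look at what sits on the reacting atoms. The five-membered ring of `O=C[c:6]1[cH:1][cH:5]o[cH:2]1` holds one oxygen. C2 and C5 are the two ring carbons bonded to that oxygen, and each carries a hydrogen. C6 is bonded to C2 and carries the formyl group, whose own carbon and oxygen take no part in the bond changes drawn here. C1 links C6 to C5 and carries a hydrogen. In `[O:4]=[CH:3]CC(F)F`, C3 is the aldehyde carbon, double-bonded to O4. It carries a hydrogen and a methylene group, and that methylene group leads on to a carbon with two fluorines.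

Two bonds form: C2-C3 and C5-O4. In the drawing, C6-C1 rises to a double bond, while C2-C6, C1-C5 and C3-O4 each drop to a single bond. The step drawn here, read from left to right, is a hetero-Diels-Alder reaction of a diene with a heterodienophile.

The saddle point and the minima on both sides were optimised at B3LYP-D3(BJ)/def2-SVP, and every other level here is a single point on those geometries. At the saddle point the reacting atoms form a ring of six atoms, and the shape is exo. How high does that saddle point lie, and what happens to the number at each other level? What follows is electronic energy at B3LYP-D3(BJ)/def2-SVP in the gas phase, with each barrier counted from the separated molecules, wherever nothing else is named.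

Take the shifts first. From B3LYP-D3(BJ)/def2-SVP to B3LYP/6-31G(d)//B3LYP-D3(BJ)/def2-SVP the barrier, counted from the separated molecules, rises by 4.9 kcal/mol; both barriers are in electronic energy in the gas phase. As for the second single-point level, from B3LYP-D3(BJ)/def2-SVP to M06-2X/6-311+G(d,p)//B3LYP-D3(BJ)/def2-SVP the barrier, counted from the separated molecules, rises by 2.2 kcal/mol; both barriers are in electronic energy in the gas phase.

Now the barriers themselves, level by level. One set of structures, the saddle point and the minima on both sides as optimised at B3LYP-D3(BJ)/def2-SVP, gives a barrier in electronic energy above the separated molecules in the gas phase of 22.3 kcal/mol at B3LYP-D3(BJ)/def2-SVP, 27.2 kcal/mol at B3LYP/6-31G(d) and 24.5 kcal/mol at M06-2X/6-311+G(d,p).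

What about the two ends of the step, the separated reactants and the product? Here the calculation arrives at a reaction energy that comes to 2.7 kcal/mol in electronic energy between the separate, relaxed molecules of the two sides at B3LYP-D3(BJ)/def2-SVP in the gas phase. Next comes a reaction energy that comes to 6.6 kcal/mol in electronic energy between the separate, relaxed molecules of the two sides at B3LYP/6-31G(d)//B3LYP-D3(BJ)/def2-SVP in the gas phase. Then comes a reaction energy that comes to -0.8 kcal/mol in electronic energy between the separate, relaxed molecules of the two sides at M06-2X/6-311+G(d,p)//B3LYP-D3(BJ)/def2-SVP in the gas phase.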